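`C/[C:5](C[C:1](=O)[CH2:6]O)=[CH:7]\N`

Notes to self on one rearrangement step. The ring in which the bonds change has four atoms at the saddle point: C1, C5, C7 and C6. Write the step out with its labels: `C/[C:5](C[C:1](=O)[CH2:6]O)=[CH:7]\N>>C[C:5]1([CH:7](N)[CH2:6]O)C[C:1]1=O`.

Reading the reactant `C/[C:5](C[C:1](=O)[CH2:6]O)=[CH:7]\N`: C1 is the ketone carbon, and it carries C6, the methylene with the hydroxyl group. A further methylene links C1 to C5. C5 bears a methyl group and is double-bonded to C7, which holds the amino group. In the product `C[C:5]1([CH:7](N)[CH2:6]O)C[C:1]1=O`, C6 sits on C7, and C1 is joined to C5.

What has to happen, read off the drawings: C6-C1 breaks, C6-C7 forms, C1-C5 forms, and C5-C7 drops to a single bond. The hydroxymethyl group leaves the carbonyl carbon and ends up on the carbon that holds the amino group. C1 and C5 were already linked through the methylene between them, so the new C1-C5 bond closes a three-membered ring in the product, with the carbonyl group kept on C1.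

The saddle point and the minima on both sides were optimised at B3LYP-D3(BJ)/def2-SVP; every other level is a single point on those structures.

Questions to keep open while reading on. How high is the barrier for a step that trades these bonds within such a ring? What does each of the other levels make of this saddle point? Where does the product end of the path lie against the reactant end?

Convention for the energies: unless something else is named, an energy here is an electronic energy at B3LYP-D3(BJ)/def2-SVP in the gas phase, and a barrier is counted from the minimum at the reactant end of the path.

Barriers, level by level: keeping the structures of the saddle point and of the minima on both sides as B3LYP-D3(BJ)/def2-SVP gave them, the barrier in electronic energy above the minimum at the reactant end of the path in the gas phase is 80.3 kcal/mol at B3LYP-D3(BJ)/def2-SVP, 83.1 kcal/mol at M06-2X/def2-TZVP and 84.7 kcal/mol at ωB97M-V/def2-TZVP.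

Reaction energies next. At the geometry's own level the calculation finds a reaction energy of 28.5 kcal/mol in electronic energy between the minima at the two ends of the path at B3LYP-D3(BJ)/def2-SVP in the gas phase. The next level in the row has a reaction energy of 26.7 kcal/mol in electronic energy between the minima at the two ends of the path at M06-2X/def2-TZVP//B3LYP-D3(BJ)/def2-SVP in the gas phase. The third level comes out with a reaction energy of 27.2 kcal/mol in electronic energy between the minima at the two ends of the path at ωB97M-V/def2-TZVP//B3LYP-D3(BJ)/def2-SVP in the gas phase.

Now the shifts against the geometry's own level, same order. Going from B3LYP-D3(BJ)/def2-SVP to M06-2X/def2-TZVP//B3LYP-D3(BJ)/def2-SVP, in electronic energy in the gas phase, raises the barrier, counted from the minimum at the reactant end of the path, by 2.8 kcal/mol. Going from B3LYP-D3(BJ)/def2-SVP to ωB97M-V/def2-TZVP//B3LYP-D3(BJ)/def2-SVP, in electronic energy in the gas phase, raises the barrier, counted from the minimum at the reactant end of the path, by 4.4 kcal/mol.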